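Two molecules, four paths. I start from `Br[c:6]1o[cH:2][cH:7][cH:3]1` and `COC(=O)OC[CH:1]=[O:9]`, and every path shares this pair. The ring molecule carries bromine on C6, and C6 and C2 flank the oxygen of its five-membered ring. The other molecule has its carbonyl at C1 and O9. The carbonyl adds across the ring, and it can do that in two ways.

One pairing is called meta, drawn in its exo form: `Br[c:6]1o[cH:2][cH:7][cH:3]1.COC(=O)OC[CH:1]=[O:9]>>COC(=O)OC[C@H:1]1[C@H:2]2O[C@:6](Br)([CH:3]=[CH:7]2)[O:9]1`. There C2-C1 forms and C6-O9 forms. The other pairing is called ortho, again in its exo form: `Br[c:6]1o[cH:2][cH:7][cH:3]1.COC(=O)OC[CH:1]=[O:9]>>COC(=O)OC[C@@H:1]1[C@:6]2(Br)O[C@@H:2]([CH:7]=[CH:3]2)[O:9]1`. There C6-C1 forms and C2-O9 forms. Each pairing goes by two names, exo and endo, with the same bonds made. I write the four down: exo meta, endo meta, exo ortho, endo ortho. In the meta drawing, C2-C7 and C3-C6 drop to single bonds, C7-C3 rises to a double bond, and C1-O9 drops to a single bond. At each transition state the reacting atoms form a ring of six atoms.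

The open questions are plain. How far has each new bond come at each transition state? How high does each path go from the common start? Does the pairing matter, or the exo and endo name? I take them in turn.

I need one convention for bond changes. Bond orders are Wiberg bond orders in the IAO basis and charges are IAO charges, at B3LYP-D3(BJ)/def2-SVP.

I begin with exo meta at its transition state. How far have its two new bonds come? C2-C1 stands at 64% of its change in bond order at the transition state of the exo meta path. C6-O9 stands at 36% of its change in bond order.

How high is that saddle point? For the energies, I fix one more convention. Unless something else is named, barriers are counted from the separated molecules and given in electronic energy, in the gas phase, at ωB97M-V/def2-TZVP//B3LYP-D3(BJ)/def2-SVP. The calculation comes to a 21.9 kcal/mol barrier in electronic energy above the separated molecules at ωB97M-V/def2-TZVP//B3LYP-D3(BJ)/def2-SVP in the gas phase on the exo meta path.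

Next comes endo meta, with the same two bonds. C2-C1 stands at 64% of its change in bond order at the transition state of the endo meta path. C6-O9 stands at 35% of its change in bond order. Its saddle point has a 21.2 kcal/mol barrier in electronic energy above the separated molecules at ωB97M-V/def2-TZVP//B3LYP-D3(BJ)/def2-SVP in the gas phase on the endo meta path.

Now I turn to the ortho pairing and take exo ortho. C6-C1 stands at 58% of its change in bond order at the transition state of the exo ortho path. C2-O9 stands at 42% of its change in bond order. I note a 24.4 kcal/mol barrier in electronic energy above the separated molecules at ωB97M-V/def2-TZVP//B3LYP-D3(BJ)/def2-SVP in the gas phase on the exo ortho path.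

Then endo ortho. C6-C1 stands at 60% of its change in bond order at the transition state of the endo ortho path. C2-O9 stands at 41% of its change in bond order. Here I note a 20.2 kcal/mol barrier in electronic energy above the separated molecules at ωB97M-V/def2-TZVP//B3LYP-D3(BJ)/def2-SVP in the gas phase on the endo ortho path.

Now I set the four side by side. The highest barrier in electronic energy above the separated molecules at ωB97M-V/def2-TZVP//B3LYP-D3(BJ)/def2-SVP in the gas phase in the series is 24.4 kcal/mol, on the exo ortho path. Turning to the two exo paths, the barrier in electronic energy above the separated molecules at ωB97M-V/def2-TZVP//B3LYP-D3(BJ)/def2-SVP in the gas phase on the exo meta path, 21.9 kcal/mol, is lower than that on the exo ortho path, 24.4 kcal/mol. Within the meta pairing, the barrier in electronic energy above the separated molecules at ωB97M-V/def2-TZVP//B3LYP-D3(BJ)/def2-SVP in the gas phase on the endo meta path, 21.2 kcal/mol, and that on the exo meta path, 21.9 kcal/mol, are about the same.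

What about the two endo paths? The barrier in electronic energy above the separated molecules at ωB97M-V/def2-TZVP//B3LYP-D3(BJ)/def2-SVP in the gas phase of the endo ortho path and that of the endo meta path lie 0.9 kcal/mol apart, which counts as about the same. The endo ortho path and the endo meta path lie too close to name a winner.

Where do the paths end? In rising order of the reaction energy in electronic energy between the separate, relaxed molecules of the two sides at ωB97M-V/def2-TZVP//B3LYP-D3(BJ)/def2-SVP in the gas phase: the endo ortho path, -3.7 kcal/mol, and the endo meta path, -3.1 kcal/mol, and the exo meta path, -2.8 kcal/mol, about the same; the exo ortho path, -1.7 kcal/mol.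

What sets the transition states apart? I start with their place on the path. The transition state is central in all four paths. On the meta side, I compare the two new bonds. At the transition state of the exo meta path, C2-C1 is further along than C6-O9. At the transition state of the endo meta path, C2-C1 is further along than C6-O9.

What charge does O9 carry at each saddle point? The meta pairing carries a charge of -0.50 e on O9 at the transition state of the exo meta path and a charge of -0.50 e on O9 at the transition state of the endo meta path. The ortho pairing carries a charge of -0.47 e on O9 at the transition state of the exo ortho path and a charge of -0.48 e on O9 at the transition state of the endo ortho path.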